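The bonds to be made and broken can be read from the drawn step `CC(=O)O[C:6](/[CH:5]=[CH:4]\[CH:10]=[CH:2]/[CH:9]=[CH2:1])=[CH2:7]>>CC(=O)O/[C:6]1=[CH:5]/[CH:4]=[CH:10]\[CH:2]=[CH:9]/[CH2:1][CH2:7]1`. C1-C7 forms, and no pair of bonded atoms comes apart. C1 and C7 are the two methylene ends of a chain of eight carbons. The product `CC(=O)O/[C:6]1=[CH:5]/[CH:4]=[CH:10]\[CH:2]=[CH:9]/[CH2:1][CH2:7]1` is an eight-membered ring. Everything else is a shift of bonding along the chain: C6-C7, C4-C5, C2-C10 and C1-C9 drop to single bonds, while C5-C6, C10-C4 and C9-C2 rise to double bonds. The acetoxy group stands on C6, next to C7, and C1 has no such neighbour.

The bond orders are of Wiberg's kind, in the IAO basis and the charges are IAO charges, at B3LYP-D3(BJ)/def2-SVP. Three questions arise from the drawing. How close have the methylene ends come at the transition state? How far has each bond of the chain moved? Do the two ends differ in charge as they meet?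

The optimised saddle point has a C1-C7 distance of 2.35 Å at the transition state, and beside it stands a C1-C7 distance of 1.53 Å at the product end of the path. The new link carries a bond order of 0.29 for C1-C7 at the transition state, and C1-C7 stands at 24% of its change in bond order. The transition state is early. Along the chain, the two end bonds carry a bond order of 1.53 for C6-C7 at the transition state and a bond order of 1.56 for C1-C9. The two inner bonds that end up single carry a bond order of 1.52 for C4-C5 and a bond order of 1.51 for C2-C10. Between these lie a bond order of 1.29 for C5-C6, a bond order of 1.33 for C10-C4 and a bond order of 1.33 for C9-C2. As for the ends, the path has C7 with a charge of -0.29 e at the reactant end of the path and C7 with a charge of -0.28 e at the transition state. The other end appears as C1 with a charge of -0.25 e at the reactant end of the path and C1 with a charge of -0.24 e at the transition state.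

As drawn, from left to right, this step is an 8 pi electrocyclic ring closure of an octatetraene. The barrier is counted from the lowest conformer of the tetraene; the reactant end of the computed path is a coiled form of the chain that lies above that conformer, so a height counted from that end is smaller and is not the barrier of the reaction. What remains is the height of the step and where it ends. For these energies, unless something else is named, barriers are counted from the reactant at its lowest located minimum and given in free energy (low modes after Grimme, 1 atm), in the gas phase, at B3LYP-D3(BJ)/def2-TZVP//B3LYP-D3(BJ)/def2-SVP. The calculation places the passage over the saddle point at a barrier of 12.1 kcal/mol at B3LYP-D3(BJ)/def2-TZVP//B3LYP-D3(BJ)/def2-SVP in the gas phase, in free energy (low modes after Grimme, 1 atm), above the reactant at its lowest located minimum. The eight-membered ring then stands at a reaction energy of -7.3 kcal/mol at B3LYP-D3(BJ)/def2-TZVP//B3LYP-D3(BJ)/def2-SVP in the gas phase, in free energy (low modes after Grimme, 1 atm), between the reactant and the product, each at its lowest located minimum.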